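`[CH:3]#[N+:6][CH2-:7].C[C:8](C)=[N:1]CC#N`

The bonds to make are C3-C8 and C7-N1, read off this reaction: `[CH:3]#[N+:6][CH2-:7].C[C:8](C)=[N:1]CC#N>>C[C:8]1(C)[CH:3]=[N:6][CH2:7][N:1]1CC#N`. As drawn, from left to right, this step is a 1,3-dipolar cycloaddition of a nitrile ylide to an imine. In the ylide, C3 carries one hydrogen and a triple bond to N6, N6 carries the formal positive charge, and C7 is a methylene end with the formal negative charge. In the imine, C8 bears two methyl groups and a double bond to N1, and N1 bears a cyanomethyl group, a methylene joined to a cyano group. The pairing of ends is worth noting for later: the hydrogen-bearing end of the ylide bonds to the imine carbon, and the methylene end bonds to the imine nitrogen. No bond is drawn as broken outright. C8-N1 drops to a single bond, and the triple link between C3 and N6 becomes a double one. What is new in the product is a five-membered ring of C3, N6, C7, N1 and C8, with no formal charge left on it. C8 now bears C3 and N1 beside its two methyl groups, N1 is a tertiary amine nitrogen, and C7 is a methylene between two nitrogens. One level throughout, B3LYP-D3(BJ)/def2-SVP, geometries and harmonic frequencies included; 298.15 K, ideal gases at 1 atm each; in this class two molecules meet at the saddle point; each barrier is taken from the separated molecules. Three terms lead from the electronic barrier to the free energy of activation: zero-point energy, thermal enthalpy, and minus the temperature times the entropy, each as a change. This step's barrier is 3.2 kcal/mol in electronic energy and 18.0 kcal/mol in free energy: a correction of +14.8 kcal/mol. Two molecules become one unit at the saddle point, so free motion turns into vibration: the entropy term alone comes to +13.8 kcal/mol. 30 of this class's steps give a median correction of +13.4 kcal/mol; their middle four fifths span +12.9 kcal/mol to +14.8 kcal/mol; the step told here lies at the upper end of that range. To estimate a further step of this class, add 13.4 kcal/mol to its electronic barrier and expect to be within 1.4 kcal/mol, as for at least four in five counted steps. Checked on this step itself: 16.6 kcal/mol from the rule, 18.0 kcal/mol from the calculation, a distance of 1.4 kcal/mol, inside the margin.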